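Look first at what sits on and around the reacting atoms. The hydrogen member is `C=[C:7]=[N:6]/[CH:3]=[CH:2]/C`, and the hydroxy member is `C=[C:7]=[N:6]/[C:3](O)=[CH:2]/C`. In each, C2 carries a methyl group and C7 is the middle carbon of the cumulated unit, with a methylene end on one side and N6 on the other. What has to happen? The C2-C7 bond forms, and the ring that closes has four atoms: C7, N6, C3 and C2. In the drawn products, `C=[C:7]1[N:6]=[CH:3][CH:2]1C` and `C=[C:7]1[N:6]=[C:3](O)[CH:2]1C`, C3-C2 and C7-N6 drop to single bonds and C3-N6 rises to a double bond.

Where does the one change sit? On C3. That atom gains no new bond itself, but it is directly joined to C2, one end of the new bond.

What would you say with the structures alone? The forecaster reasoned that C2 attacks as a nucleophile and that C7 receives it as the electrophilic site. It reasoned that an oxygen lone pair on C3 would push electron density onto C2. That should make C2 the better nucleophile, and the saddle point should come down. The forecaster thought that the oxygen would stay conjugated with the new double bond in the product. It expected any penalty from the extra group in the small ring to be minor. The hydroxy member was therefore expected to have the lower barrier, by a moderate margin.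

Now you need energies, and a convention for them: energies are given in electronic energy at ωB97M-V/def2-TZVP//B3LYP-D3(BJ)/def2-SVP in the gas phase, unless something else is named, and a barrier is counted from the minimum at the reactant end of the path. On the order of the two barriers: the blind forecast that the hydroxy member would have the lower barrier holds: the barrier in electronic energy above the minimum at the reactant end of the path at ωB97M-V/def2-TZVP//B3LYP-D3(BJ)/def2-SVP in the gas phase for the hydrogen member, 36.6 kcal/mol, is higher than that for the hydroxy member, 29.8 kcal/mol. The calculation finds that the barrier in electronic energy above the minimum at the reactant end of the path at ωB97M-V/def2-TZVP//B3LYP-D3(BJ)/def2-SVP in the gas phase of the hydroxy member lies 6.8 kcal/mol below that of the hydrogen member. On the size of the gap: the blind forecast of 3.0 kcal/mol for the gap by which the hydroxy member would lie below the other, both barriers taken in electronic energy above the minimum at the reactant end of the path at ωB97M-V/def2-TZVP//B3LYP-D3(BJ)/def2-SVP in the gas phase, came out 3.8 kcal/mol too small.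

Next, the two saddle points. For their place on the path, the calculation finds that the transition state is central in both members. You will want charges on the two ends of the new bond, and charges are IAO charges and bond orders are Wiberg bond orders in the IAO basis, at B3LYP-D3(BJ)/def2-SVP. The group stands next to C2. For that atom the calculation finds that the charge on C2 at the transition state of the hydroxy member, -0.22 e, is more negative than that at the transition state of the hydrogen member, -0.17 e. At the other end of the new bond, the charge on C7 at the transition state of the hydrogen member, 0.17 e, is more negative than that at the transition state of the hydroxy member, 0.20 e. Where does each step end? By the calculation, the reaction energy in electronic energy between the minima at the two ends of the path at ωB97M-V/def2-TZVP//B3LYP-D3(BJ)/def2-SVP in the gas phase for the hydroxy member, -11.1 kcal/mol, is lower than that for the hydrogen member, -0.5 kcal/mol.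

That leaves the new bond itself. How long is it at each saddle point? The calculation finds that C2-C7 at the transition state of the hydrogen member, 2.07 Å, is shorter than that bond at the transition state of the hydroxy member, 2.14 Å. Does that distance go along with the barrier here?

In this pair the lower barrier in electronic energy above the minimum at the reactant end of the path at ωB97M-V/def2-TZVP//B3LYP-D3(BJ)/def2-SVP in the gas phase goes with the longer C2-C7 distance at the transition state.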